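Which bonds have to be made and which broken, by atom label, in `C=CC[N:6]=[N+:3]=[N-:4].C[C:8]#[CH:9]>>C=CC[n:6]1[n:3][n:4][cH:9][c:8]1C`?

As drawn, from left to right, this step is a 1,3-dipolar cycloaddition of an azide to an alkyne.

Two bonds form, N6-C8 and N4-C9, and none breaks as drawn.

Which molecules stand on the left? One is allyl azide, with a chain of three nitrogens, N6, N3 and N4; N3 carries a formal plus charge and N4 a formal minus charge. The other is propyne, whose triple bond joins C8 and C9.

What stands on the right? One molecule, a triazole, with a ring of five atoms in the order N6, N3, N4, C9, C8. It carries no formal charges, and the link between C8 and C9 is a ring bond, no triple bond.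

What sits at the reacting atoms? At N6 stands the allyl group, at C8 the methyl group and at C9 a hydrogen, while N4 carries no substituent.

By reaction energy is meant the difference between the separate, relaxed molecules of the two sides; electronic energies in the gas phase are used throughout; the geometries come from B3LYP-D3(BJ)/def2-SVP and stay the same at both levels.

This step's reaction energy reads -71.8 kcal/mol at M06-2X/def2-TZVP and -74.9 kcal/mol at ωB97M-V/def2-TZVP: the reaction energy shifts by -3.1 kcal/mol.

Over 427 counted steps of this class, the same change of level shifts the reaction energy by -3.5 kcal/mol in the median, by -4.5 kcal/mol to -3.1 kcal/mol in eight of ten; this step is among those counted and lies at the upper end of that span.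

For a further step in this class, take 3.5 kcal/mol off the value at M06-2X/def2-TZVP, and the result estimates that step's reaction energy at ωB97M-V/def2-TZVP, with a margin of 1.0 kcal/mol, as far as that span reaches from the median; what the margin covers is the shift's spread among the counted steps, not the error of either level.

Applied to this step, the rule turns -71.8 kcal/mol into -75.3 kcal/mol (less 3.5 kcal/mol); at ωB97M-V/def2-TZVP the calculation gives -74.9 kcal/mol; the two values lie 0.4 kcal/mol apart, inside the margin.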